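`C/[N:9]=[C:3](\C)[O:6][c:7]1ccccc1Br`

In the reactant, C3 bears a methyl group, is single-bonded to O6 and double-bonded to N9; N9 carries a second methyl group, and O6 links C3 to C7, a carbon of a benzene ring whose neighbouring ring carbon bears a bromine atom. The step as drawn is `C/[N:9]=[C:3](\C)[O:6][c:7]1ccccc1Br>>C[N:9]([C:3](C)=[O:6])[c:7]1ccccc1Br`. As drawn, from left to right, this step is a Chapman rearrangement. The molecule on the left is an aryl imidate, with its aryl group on oxygen. The molecule on the right is an amide, with its aryl group on nitrogen and C3 as the carbon of an acetyl group. On the product side the new bond is C7-N9, and C7-O6 is gone. C3-N9 drops to a single bond, and O6-C3 rises to a double bond. O6 is the carbonyl oxygen of the amide. The aryl carbon C7 passes from O6 to N9, across the three-atom chain of O6, C3 and N9. In the reactant N9 has two neighbours, C3 and a methyl carbon; in the product it has three, with C7 as the third. O6 has two neighbours in the reactant, C3 and C7, and in the product its one neighbour is C3. Reaction energies are differences between the reactant and the product, each at its lowest located minimum; one set of geometries, optimised at B3LYP-D3(BJ)/def2-SVP, serves both levels; the comparison is of electronic energies in the gas phase. From B3LYP/def2-SVP to B3LYP-D3(BJ)/def2-SVP this step's reaction energy goes from -19.2 kcal/mol to -21.7 kcal/mol; the shift is -2.5 kcal/mol. Over 151 counted steps of this class, the shift has its median at -2.4 kcal/mol; -3.4 kcal/mol to -1.7 kcal/mol holds eight of ten; this step is among those counted and lies inside that span. Given a further step of the class, take 2.4 kcal/mol off its reaction energy at B3LYP/def2-SVP to estimate the one at B3LYP-D3(BJ)/def2-SVP, give or take 1.0 kcal/mol (how far that span reaches from its median); it is the shift's spread that the margin measures: how near either level comes to the true value is another matter. Applied to this step, the rule turns -19.2 kcal/mol into -21.6 kcal/mol (less 2.4 kcal/mol), where B3LYP-D3(BJ)/def2-SVP gives -21.7 kcal/mol; the two values lie 0.1 kcal/mol apart, inside the margin.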